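All the forecaster could see were the structures and the bonds that change, along with the level and the medium; no computed number was open to it. The reaction as drawn is `O=[N+]([O-])c1c(c(cn[c:1]1[O-:2])C)Sc1oc2c(n1)cccc2.c1c([CH2:9][Br:8])ccc(c1)F>>c1(Sc2c(C)cn[c:1](c2[N+](=O)[O-])[O:2][CH2:9]c2ccc(cc2)F)nc2ccccc2o1.[Br-:8]`. As drawn, the step is a halide displacement at carbon by an aryloxide. In the substrate, C1 of a six-membered ring bears O2, which carries the formal negative charge, and a nitro group stands on the neighbouring ring carbon. C9 is the methylene carbon of the fluorobenzyl bromide and bears Br8. O2-C9 forms and C9-Br8 breaks.

The forecaster pictured O2 attacking C9 from the side opposite Br8 in a single step. It expected the two partners to bind strongly to each other, and it reasoned that this binding would add to the barrier. The forecaster reasoned that O2 would be a weak nucleophile, since its charge should spread into the ring nitrogen and the nitro group. It expected that giving up this delocalisation would raise the barrier further. It also expected conjugation of the aromatic ring with C9 to help the reaction. It guessed a free energy barrier from these effects. The forecaster reasoned that a weak nucleophile should give a transition state with O2-C9 clearly longer than a finished carbon-oxygen bond. It expected C9-Br8 to be strongly stretched, since the leaving bromide should carry much of the charge.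

The source of both energies and geometries is OrbMol v2, which is a neural network potential. Values are gas-phase free energy (low modes treated after Grimme, 298 K, 1 atm), measured from the complex of the two partners, where nothing else is named. The calculation arrives at a 16.9 kcal/mol barrier; the blind guess of 16.0 kcal/mol for the barrier came out 0.9 kcal/mol too low. The barrier is that of a single starting conformer.

The optimised structure shows O2-C9-Br8 at 165° at the saddle point. GFN2-xTB supplied the Wiberg bond orders and the charges. The two changing bonds carry a bond order of 0.30 for O2-C9 in the transition state and a bond order of 0.47 for C9-Br8. Next to them stands a bond order of 1.38 for C1-O2.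

Turning to the distances, the geometry places O2-C9 at 2.01 Å at the saddle; the forecast of 2.00 Å for O2-C9 was 0.01 Å too short. Beside this stands O2-C9 at 1.46 Å at the end of the path. The carbon-bromine bond shows C9-Br8 of length 1.98 Å at the reactant end. Next comes C9-Br8 at 2.54 Å in the transition state; the guess of 2.40 Å for C9-Br8 ended up 0.14 Å too short. The potential imitates ωB97M-V/def2-TZVPD.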